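The reaction `[CH2:4]=[CH:1][CH:5]=[O:9].C1CO[CH:6]=[CH:8]C1>>C1CO[C@H:6]2[O:9][CH:5]=[CH:1][CH2:4][C@H:8]2C1` calls for two new bonds, C4-C8 and O9-C6, and no bond breaks outright. C4-C1, C5-O9 and C8-C6 each drop to a single bond, and C1-C5 rises to a double bond. That is the whole of the bond change: six atoms take part, and no atom leaves.

One partner, `[CH2:4]=[CH:1][CH:5]=[O:9]`, is an open chain of four heavy atoms, C4, C1, C5 and O9, with two double bonds joined by the single bond C1-C5. C4 is a methylene end, and O9 is the oxygen at the other end, bonded to C5 alone. The other partner, `[CH:8]1=[CH:6]OCCC1`, is a ring of six atoms with one ring oxygen and one double bond, C8-C6. C6 carries the ring oxygen, and C8 carries a ring methylene group.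

Each end of the chain meets one end of that double bond: C4 bonds to C8, and O9 bonds to C6. This pairing places O9 on the carbon that bears the ring oxygen, so C6 in `[CH:1]1=[CH:5][O:9][C@@H:6]2OCCC[C@@H:8]2[CH2:4]1` is bonded to two oxygens. The four atoms of the chain and the two of the double bond close a new ring of six atoms, and the drawn product is two fused rings sharing C8-C6. The new ring keeps one double bond, C1-C5, and C4 stays a methylene group, now linking C1 to C8. C6 and C8 become stereocentres, each with one hydrogen, and the product as drawn gives both a defined configuration.

At the saddle point the reacting atoms form a ring of six atoms, and its shape is endo. How high does that saddle point lie?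

Each number in a solvent rests on single points at the gas-phase geometries, in electronic energy at B3LYP-D3(BJ)/def2-SVP, and is set against the gas phase; the barrier is counted from the complex of the two partners; up to 0.5 kcal/mol counts as about the same. For this ring closure the calculation finds a barrier of 21.6 kcal/mol in the gas phase. Both new bonds, C4-C8 and O9-C6, belong to this one saddle point. In the conductor-like model acetonitrile lowers the barrier by 2.1 kcal/mol and toluene lowers it by 1.1 kcal/mol. In SMD acetonitrile lowers the barrier by 2.1 kcal/mol and toluene lowers it by 0.9 kcal/mol. The conductor-like model and SMD lie within 0.5 kcal/mol of each other in the barrier, for each solvent. Charges are IAO charges. The labelled atoms are C4, C1, C5 and O9 of the open chain and C6 and C8 of the ring as drawn, and at them C4-C8 and O9-C6 form, C4-C1, C5-O9 and C8-C6 drop to single bonds, and C1-C5 rises to a double bond. The labelled atoms bear 0.13 e more charge, whatever its sign, at the transition state than at the reactant end of the path. In every 100 steps computed alike whose labelled atoms bear over 0.10 e more charge, signs aside, at the transition state, acetonitrile in the conductor-like model lowers the barrier in 64, raises it in 16 and leaves it about the same in 20: this step belongs to the 64 with the lower barrier; in SMD acetonitrile lowers this step's barrier.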